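Which bonds have to be made and broken between the labelled atoms in `C[c:10]1[n:1][n:8][cH:9][n:4][n:3]1.FC(F)(F)[CH:7]=[CH2:6]>>C[C@:10]12[N:1]=[N:8][C@H:9]([N:4]=[N:3]1)[C@@H:7](C(F)(F)F)[CH2:6]2`, and how high is the barrier?

As drawn, from left to right, this step is a Diels-Alder reaction of an azine with an alkene.

Two bonds have to be made, C10-C6 and C9-C7. None has to be broken outright: each of the other changes is a change of bond order. The azine is a six-membered ring of four nitrogens and two carbons, and its atoms run C10, N1, N8, C9, N4, N3 and back to C10. The two ring carbons therefore stand opposite each other, and each nitrogen is bonded to one carbon and one nitrogen. C10 carries a methyl group and C9 carries a hydrogen, while the four nitrogens carry no substituent. The alkene is a chain of two doubly bonded carbons: C7 bears a hydrogen and the trifluoromethyl group, and C6 is a methylene end.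

As drawn, the methylene end C6 joins the methyl-bearing C10, and the trifluoromethyl-bearing C7 joins the hydrogen-bearing C9. C6-C7 drops to a single bond. C10-N1, C10-N3, N4-C9 and N8-C9 each drop to a single bond. N1-N8 rises to a double bond, and N3-N4 rises to a double bond.

The product is a bicycle with C10 and C9 as its bridgeheads, linked by three bridges of two atoms each: N1-N8, N3-N4 and C6-C7. C10 now bears the methyl group, N1, N3 and C6, and C9 bears its hydrogen, N8, N4 and C7.

Geometries from B3LYP-D3(BJ)/def2-SVP; on them electronic energies in the gas phase, barriers from the separated molecules.

10.9 kcal/mol at B3LYP-D3(BJ)/def2-SVP, 15.6 kcal/mol at B3LYP-D3(BJ)/def2-TZVP: this step's barrier moves by +4.7 kcal/mol between the two.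

Of its class 221 steps are computed alike: for them that move has a median of +4.3 kcal/mol, and eight of ten lie between +3.6 kcal/mol and +5.5 kcal/mol: this step lies inside that span.

Add the class's median to a barrier at B3LYP-D3(BJ)/def2-SVP: in eight of ten or more of these steps the sum lay within 1.2 kcal/mol of the barrier at B3LYP-D3(BJ)/def2-TZVP; on a next step of the class allow for as much.

This step's own sum, 15.2 kcal/mol, misses its barrier at B3LYP-D3(BJ)/def2-TZVP by 0.4 kcal/mol: within the allowance.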